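`C[S:6][O:7][CH2:5][C:8]#[C:1]c1ccc(C(F)(F)F)cc1`

One new bond has to be made, C1-S6, and one old bond has to be broken, C5-O7, in `C[S:6][O:7][CH2:5][C:8]#[C:1]c1ccc(C(F)(F)F)cc1>>C[S@@:6](=[O:7])[C:1](c1ccc(C(F)(F)F)cc1)=[C:8]=[CH2:5]`. As drawn, from left to right, this step is a [2,3]-sigmatropic rearrangement of a propargylic sulfenate to an allenyl sulfoxide.

The left-hand molecule is an open chain with a methyl group on S6. S6 has a single bond to O7, O7 has a single bond to the methylene carbon C5, and C5 has a single bond to C8. C8 and C1 are the two carbons of the alkyne. C1 carries a benzene ring, and that six-membered ring has a trifluoromethyl group para to C1. Counted along the chain, S6, O7, C5, C8 and C1 are five atoms in a row, and the new bond joins the two ends of that row.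

The right-hand molecule is a sulfoxide and an allene in one. S6 now carries the methyl group, O7 and C1, and the sulfur is drawn as a stereocentre with a defined configuration. O7 is bonded to S6 alone, and O7-S6 rises to a double bond. C1 carries the sulfur and the aryl ring. C1-C8 is drawn as a triple bond on the left and as a double bond on the right. C8-C5 rises to a double bond. C8 is the central carbon of the allene and carries no substituent. C5 is the terminal methylene of the allene, with its two hydrogens and no oxygen on it.

The comparison is of electronic energies in the gas phase; the geometries come from B3LYP-D3(BJ)/def2-SVP and stay the same at both levels; a reaction energy is the difference between the reactant and the product, each at its lowest located minimum. For this step the calculation gives a reaction energy of 7.5 kcal/mol at B3LYP-D3(BJ)/def2-SVP and of -1.9 kcal/mol at ωB97M-V/def2-TZVP: a shift of -9.4 kcal/mol; the two levels give the reaction energy opposite signs. Among the 89 steps counted for this class, the shift has its median at -7.8 kcal/mol; -9.2 kcal/mol to -6.7 kcal/mol holds eight of ten; among those counted, this step lies under that span. With a further step of this class in hand, take 7.8 kcal/mol off its reaction energy at B3LYP-D3(BJ)/def2-SVP to estimate the one at ωB97M-V/def2-TZVP, with a margin of 1.4 kcal/mol, as far as that span reaches from the median; it is the shift's spread that the margin measures: how near either level comes to the true value is another matter. Applied to this step, the rule turns 7.5 kcal/mol into -0.3 kcal/mol (less 7.8 kcal/mol); the calculation at ωB97M-V/def2-TZVP has -1.9 kcal/mol, 1.6 kcal/mol away, outside the margin.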